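In `[OH+]=C([C:1](C(F)(F)F)=[CH2:8])[C:6](C(F)(F)F)=[CH2:7]>>OC1=[C:6](C(F)(F)F)[CH2:7][CH2:8][C+:1]1C(F)(F)F`, which bonds between the labelled carbons have to be made and broken, and what does each of those carbons carry?

As drawn, from left to right, this step is a Nazarov cyclisation.

Let us take the bonds one at a time. C8-C7 is the one new bond: in the reactant, C8 and C7 are the two terminal methylene carbons, with no bond between them. C8-C1 is a double bond in the reactant, and it drops to a single bond in the product. C6-C7 is also a double bond in the reactant, and it too drops to a single bond. No bond breaks, so every pair of atoms joined in the reactant is still joined in the product.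

Now look at the molecule that carries these bonds. The reactant is a protonated divinyl ketone, a cation with its formal positive charge drawn on the oxygen. That oxygen carries one hydrogen and is double-bonded to the unlabelled carbon that links C1 and C6. Two alkene arms leave this carbon, and they have the same connectivity. C1 carries a trifluoromethyl group and is joined to C8, which carries two hydrogens. C6 carries a trifluoromethyl group and is joined to C7, which also carries two hydrogens.

The product holds a new five-membered carbon ring, made of C1, C6, C7, C8 and the oxygen-bearing carbon. The oxygen is now a neutral hydroxyl group, the ring's one double bond runs from the hydroxyl-bearing carbon to C6, and the formal positive charge is drawn on C1.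

Gas phase, electronic energies, barriers from the reactant at its lowest located minimum; the geometries come from B3LYP-D3(BJ)/def2-SVP.

From B3LYP/def2-SVP to B3LYP-D3(BJ)/def2-SVP this step's barrier goes from 20.1 kcal/mol to 20.0 kcal/mol: by -0.1 kcal/mol.

Eight of ten of the 130 steps of its class computed alike show a move between -2.3 kcal/mol and -0.6 kcal/mol, with a median of -1.5 kcal/mol: this step lies over the upper end of that span.

What to allow for on a next step of this class computed alike: 0.9 kcal/mol around the barrier at B3LYP/def2-SVP with the class's median added, as in eight of ten or more of these steps.

For this step the sum is 18.6 kcal/mol and the barrier at B3LYP-D3(BJ)/def2-SVP 20.0 kcal/mol: 1.4 kcal/mol apart, outside the allowance; taken as it is, the barrier at B3LYP/def2-SVP misses that at B3LYP-D3(BJ)/def2-SVP by 0.1 kcal/mol; this step is itself among the 130 steps counted.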